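The forecaster had before it the drawn structures, the list of bonds that change, and the level and medium of the intended calculation; it had no energy, no geometry and no bond order. The reactant is `C/C(=C\N)C(C)C(N)=O`, written with labels as `C/[C:8](=[CH:1]\N)[CH:2](C)[C:7](N)=O`. It carries a double bond between C8 and C1, an amino group on C1, a methyl group on C8, and next to C8 the saturated carbon C2, which bears a methyl group and the carboxamide carbon C7. The product, `C[C:8]1([C:7](N)=O)[CH:1](N)[CH:2]1C`, is a three-membered ring of C8, C1 and C2 in which the carboxamide group stands on C8. To get from one to the other, C2-C7 breaks, C7-C8 forms and C2-C1 forms, while C8-C1 drops to a single bond. The reacting atoms C1, C2, C7 and C8 are four in number.

The forecaster pictured the step as a shift of the carboxamide group from C2 to C8 joined to the closure of the small ring. It reasoned that the amino group on C1 could support positive character arising at that carbon. It thought that C2 would take on carbanionic character on giving up C7, and that bonding to C1 would quench this character. The forecaster judged that this help would leave much to pay for: a strong carbon-carbon bond would have to break, two trigonal carbons would have to pyramidalise, and the conjugation of the amino group with the double bond would be given up. From this the forecaster concluded that the product should lie above the reactant in energy and that the barrier should be beyond the range of ordinary thermal rearrangements. The forecaster inferred that a transition state for such a step should look like the product. It expected ring closure to drive the shift, so that the C2-C1 contact should already be fairly short. The forecaster pictured C7 as bridging between C2 and C8, and it expected the new C7-C8 contact to be somewhat longer than the ring-closing one.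

The geometry comes first. The optimised saddle point, with a single imaginary frequency of 538i cm-1, has C2-C1 measuring 2.20 Å at the transition state; the forecast of 2.05 Å for C2-C1 was 0.15 Å too short, which counts as a hit. For the migrating carbon, the same structure has C7-C8 measuring 1.51 Å, and C7-C8 measuring 1.52 Å at the product end of the path gives the reference value in the cyclopropane. The blind forecast of 2.15 Å for C7-C8 at the transition state was 0.64 Å too long. The bond that C7 leaves appears as C2-C7 measuring 1.85 Å.

How far each bond has come can be put in bond orders; by bond order is meant the Wiberg bond order in the IAO basis, by charge the IAO charge, at B3LYP-D3(BJ)/def2-SVP. On that scale C7-C8 stands at 95% of its change in bond order at the transition state, whereas C2-C1 stands at 36% of its change in bond order and C2-C7 stands at 45% of its change in bond order. In the calculation, on average the three forming and breaking bonds stand at 59% of their change in bond order. As to where the saddle point lies on the way, the blind forecast that the transition state would be late does not hold: this is a central transition state.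

There remains the height of the saddle point. For the energies, what follows is electronic energy at M06-2X/def2-TZVP on geometries from B3LYP-D3(BJ)/def2-SVP in the gas phase wherever nothing else is named, with each barrier counted from the minimum at the reactant end of the path. The calculation finds an 85.5 kcal/mol barrier in electronic energy above the minimum at the reactant end of the path at M06-2X/def2-TZVP//B3LYP-D3(BJ)/def2-SVP in the gas phase. On this quantity, the blind forecast of 58.0 kcal/mol for the barrier in electronic energy above the minimum at the reactant end of the path at M06-2X/def2-TZVP//B3LYP-D3(BJ)/def2-SVP in the gas phase was 27.5 kcal/mol too low.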